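`O=[c:3]1[o:2][n:4][c:1](-[c:9]2ccccn2)[o:8]1>>O=[C:3]=[O:2].c1cc[c:9]([N:4]=[C:1]=[O:8])nc1`

`O=[c:3]1[o:2][n:4][c:1](-[c:9]2ccncc2)[o:8]1>>O=[C:3]=[O:2].c1c[c:9]([N:4]=[C:1]=[O:8])ccn1`

Each of the two reactions drawn here, read from left to right, is a loss of carbon dioxide from a dioxazolone to an isocyanate (the Lossen type).

What stays the same in the 2-pyridyl member and the 4-pyridyl member is the five-membered dioxazolone ring, built from two carbon atoms, two oxygen atoms and one nitrogen atom. Within it, the carbonyl carbon C3 is bonded to O2 and O8, O2 is bonded to N4, and N4 is double-bonded to C1, which closes the ring through O8. A pyridyl group is attached to C1 through its ring carbon C9. In both members one bond forms, C9-N4, and three break: C9-C1, N4-O2 and C3-O8. C1-O8 rises to a double bond. O2-C3 rises to a double bond as well. The products are carbon dioxide, made up of C3, O2 and the carbonyl oxygen, and a pyridyl isocyanate, in which C9 carries N4, N4 is double-bonded to C1, and C1 is double-bonded to O8. The one change between the members is the place of the pyridine nitrogen. C9 is itself one of the atoms whose bonds change. In the 2-pyridyl member the pyridine nitrogen is bonded directly to C9, and in the 4-pyridyl member it stands opposite C9 across the pyridine ring, with two carbon atoms between them on either side.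

The geometries come from B3LYP-D3(BJ)/def2-SVP for both levels; the numbers compared are electronic energies in the gas phase; a gap is called only where it is larger than 1.0 kcal/mol; for either member a barrier is the height above the reactant at its lowest located minimum.

At B3LYP/def2-SVP the barrier is 41.8 kcal/mol for the 2-pyridyl member and 43.0 kcal/mol for the 4-pyridyl member; the 2-pyridyl member's is the lower by 1.2 kcal/mol.

The 2-pyridyl member comes to a barrier of 41.5 kcal/mol at B3LYP-D3(BJ)/def2-SVP, the 4-pyridyl member to one of 42.7 kcal/mol; the gap is 1.2 kcal/mol, and the lower barrier is the 2-pyridyl member's.

With the change of level the 2-pyridyl member's barrier moves by -0.3 kcal/mol and the 4-pyridyl member's by -0.3 kcal/mol; the gap, the 4-pyridyl member's barrier less the 2-pyridyl member's, stays at +1.2 kcal/mol: unchanged to the tenth.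

Across 269 counted pairs of 190 reactions in this class, the same change of level moves a barrier by 0.3 kcal/mol in the median and a pair's gap by 0.1 kcal/mol, sizes without sign; eight of ten gaps move by 0.2 kcal/mol or less; where the gap is called at B3LYP/def2-SVP, in 61 pairs, the order holds at B3LYP-D3(BJ)/def2-SVP in 48, turns in none and is too close to call in 13; this pair is one of those counted.

Where a further pair of the class comes in, the gap at B3LYP/def2-SVP carries over to B3LYP-D3(BJ)/def2-SVP as it is, within 0.2 kcal/mol in eight cases of ten; a single barrier is another matter: its median move, 0.3 kcal/mol, is at least twice the gap's, 0.1 kcal/mol; the 0.2 kcal/mol comes from the spread of the gaps' moves and says nothing of the error of either level.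

Here the gap moves by 0.0 kcal/mol, which is within the allowance of 0.2 kcal/mol; the 2-pyridyl member has the lower barrier at B3LYP/def2-SVP and at B3LYP-D3(BJ)/def2-SVP alike: the order holds.

How often such an estimate holds was counted on some computed cases of the class; for further cases it may hold less often.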